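What barrier does the calculation give for the step `C[B:8](C)[C@@H:9]1[CH:6]=[CH:2][C:1](c2c(F)c(F)c(F)c(F)c2F)=[CH:5]1>>C[B:8](C)[C@H:6]1[CH:9]=[CH:5][C:1](c2c(F)c(F)c(F)c(F)c2F)=[CH:2]1`, how does that barrier differ between two kinds of calculation, and what does this say for a next step of its class?

In the reactant the boron atom B8 carries two methyl groups and stands on C9, a ring carbon that also bears one hydrogen. C9 belongs to a five-membered carbon ring, in which its two neighbours are C6 and C5. The ring as drawn has a double bond between C6 and C2 and another between C1 and C5, and C2-C1 is the single bond that links them. C6, C2 and C5 each bear one hydrogen. C1 bears a pentafluorophenyl group, with five fluorine atoms on its six-membered ring.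

As drawn, from left to right, this step is a [1,5]-sigmatropic shift of a boryl group around a cyclopentadiene ring.

The two sides of this step are mirror images of one molecule, which a drawing without stereo marks does not show: the step is degenerate.

Between the labelled atoms, B8-C9 breaks and B8-C6 forms. C6-C2 drops to a single bond, and C1-C5 drops to a single bond. C9-C5 rises to a double bond, and C2-C1 rises to a double bond. In the product the dimethylboryl group stands on C6, which now bears that group and one hydrogen, while C9 bears one hydrogen and is a carbon of the new double bond to C5.

On geometries from B3LYP-D3(BJ)/def2-SVP throughout: electronic energies in the gas phase, with barriers from the reactant at its lowest located minimum.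

2.6 kcal/mol at M06-2X/def2-TZVP, 3.6 kcal/mol at ωB97M-V/def2-TZVP: this step's barrier moves by +1.0 kcal/mol between the two.

The moves of 92 steps computed alike in its class have the median +0.9 kcal/mol; between +0.1 kcal/mol and +1.4 kcal/mol fall eight of ten moves: this step lies inside that span.

For a next step of this class computed alike, add the class's median to its barrier at M06-2X/def2-TZVP and allow 0.8 kcal/mol either way for the barrier at ωB97M-V/def2-TZVP: eight of ten or more of the counted steps lay inside.

With nothing added this step's barriers at M06-2X/def2-TZVP and at ωB97M-V/def2-TZVP lie 1.0 kcal/mol apart; after the median is added the sum, 3.5 kcal/mol, stands 0.1 kcal/mol away, within the allowance.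

This step does not belong to the 92 steps counted.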